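Which orientation of the cycloaddition of `CCCC#[N+][S-]` to `C=COC` has the lower barrier, and how do the two transition states differ?

In `CCC[C:7]#[N+:9][S-:5]` the propyl group sits on C7, and C7 is triple-bonded to N9, which carries the formal positive charge. The terminal atom S5 stands on N9 and carries the formal negative charge. C7 and S5 are thus the two ends of a three-atom unit. In `CO[CH:2]=[CH2:4]` the methoxy group sits on C2, while C4 is the unsubstituted methylene end of the C2-C4 double bond.

Both paths start from the same two separated molecules. Each end of the three-atom unit must bond to one alkene carbon, and there are two ways to pair them. On the substituted carbon at carbon path, `CCC[C:7]#[N+:9][S-:5].CO[CH:2]=[CH2:4]>>CCC[C:7]1=[N:9][S:5][CH2:4][C@H:2]1OC`, C7-C2 forms and S5-C4 forms. On the substituted carbon at sulfur path, `CCC[C:7]#[N+:9][S-:5].CO[CH:2]=[CH2:4]>>CCC[C:7]1=[N:9][S:5][C@@H:2](OC)[CH2:4]1`, C7-C4 forms and S5-C2 forms. On both paths two bonds form, C2-C4 drops to a single bond, and C7-N9 goes from the drawn triple bond to a double bond. Each product holds a five-membered ring. In one product the methoxy-bearing carbon stands next to the ring carbon with the propyl group, and in the other it stands next to sulfur.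

From the structures one would expect the filled orbital of the alkene to meet the empty orbital of the dipole. The forecaster reasoned that the methoxy group would push electron density onto C4. It thought that the empty orbital would be concentrated on C7 and not on the diffuse sulfur. The best match should then join C4 to C7 and leave C2 to bond with S5. It argued that a bond from C7 to C2 would put two substituted centres next to each other. The forecaster reasoned that sulfur would be the tolerant partner for the methoxy-bearing carbon. The oxygen lone pair should also support positive character at C2 in that orientation. The forecaster expected that the substituted carbon at sulfur path would have the lower barrier by a clear gap.

Energies are given in electronic energy at ωB97M-V/def2-TZVP//B3LYP-D3(BJ)/def2-SVP in the gas phase, unless something else is named, and a barrier is counted from the separated molecules. On the barriers, the blind forecast that the substituted carbon at sulfur path would have the lower barrier holds: the barrier in electronic energy above the separated molecules at ωB97M-V/def2-TZVP//B3LYP-D3(BJ)/def2-SVP in the gas phase on the substituted carbon at carbon path, 13.1 kcal/mol, is higher than that on the substituted carbon at sulfur path, 8.8 kcal/mol. The blind forecast of 3.0 kcal/mol for the gap by which the substituted carbon at sulfur path would lie below the other, both barriers taken in electronic energy above the separated molecules at ωB97M-V/def2-TZVP//B3LYP-D3(BJ)/def2-SVP in the gas phase, came out 1.3 kcal/mol too small, which counts as a hit.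

The substituted carbon at sulfur path is favoured over the substituted carbon at carbon path, of the paths computed. In the calculation, the barrier in electronic energy above the separated molecules at ωB97M-V/def2-TZVP//B3LYP-D3(BJ)/def2-SVP in the gas phase of the substituted carbon at carbon path lies 4.3 kcal/mol above that of the substituted carbon at sulfur path.

What separates the two saddle points? Their geometries come next. On the substituted carbon at carbon path the optimised structure has 2.15 Å for C7-C2 and 2.68 Å for S5-C4 at the transition state of the substituted carbon at carbon path. On the substituted carbon at sulfur path the optimised structure has 2.19 Å for C7-C4 and 3.03 Å for S5-C2 at the transition state of the substituted carbon at sulfur path.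

How far have the two forming bonds come at each saddle point? By bond order is meant the Wiberg bond order in the IAO basis, at B3LYP-D3(BJ)/def2-SVP. The mean share of their change in bond order that the two forming bonds have made at the transition state of the substituted carbon at sulfur path, 25%, is smaller than that at the transition state of the substituted carbon at carbon path, 33%. The transition state is early in both paths.

How evenly do the two forming bonds share that progress? The synchronicity at the transition state of the substituted carbon at sulfur path, 0.76, is smaller than that at the transition state of the substituted carbon at carbon path, 0.94.

The two ring products remain to be compared. For them the calculation finds that the reaction energy in electronic energy between the separate, relaxed molecules of the two sides at ωB97M-V/def2-TZVP//B3LYP-D3(BJ)/def2-SVP in the gas phase on the substituted carbon at carbon path, -45.4 kcal/mol, is higher than that on the substituted carbon at sulfur path, -49.1 kcal/mol.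

Finally, the barrier in electronic energy above the separated molecules at B3LYP-D3(BJ)/def2-SVP in the gas phase on the substituted carbon at carbon path, 7.9 kcal/mol, is higher than that on the substituted carbon at sulfur path, 3.2 kcal/mol.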